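Start with what sits on the reacting carbons. In `C/[N+:7]([CH2-:2])=[CH:1]/C#N`, C1 carries a hydrogen and the cyano group, and C2 is a methylene end with the formal minus charge. N7 stands between them, with a methyl group and the formal plus charge; it has a double bond to C1 and a single bond to C2. The other molecule is propyne, `C[C:4]#[CH:9]`: C4 carries a methyl group, C9 carries a hydrogen, and a triple bond joins the two. Each carbon end of the first molecule meets one alkyne carbon. C1-C4 forms, between the carbon with the cyano group and the carbon with the methyl group, and C2-C9 forms in the same step, between the methylene end and the carbon with the hydrogen. C4-C9 drops to a double bond. The product `C[N:7]1[CH2:2][CH:9]=[C:4](C)[C@@H:1]1C#N` has a new ring of five atoms. In it, N7 has only single bonds and no formal charge, and C1 is a saturated ring carbon.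

For this reaction's class there is a card (a summary in numbers, counted over reactions of one class), made from 33 reactions that we computed ourselves; as drawn, each is a 1,3-dipolar cycloaddition of an azomethine ylide to an alkyne; all of them pair an azomethine ylide with a terminal alkyne; of each the card counts the path that bonds the substituted carbon of the alkyne to the substituted carbon end of the dipole and takes the dipole in the form with the group on its substituted carbon end trans to its N-methyl group; in all they have 8 to 11 non-hydrogen atoms. The setting: electronic energy, ωB97M-V/def2-TZVP//B3LYP-D3(BJ)/def2-SVP, the gas phase; a barrier is measured from the separated molecules. With 1.0 kcal/mol as their median, eight of ten of the card's barriers fall between -1.0 kcal/mol and 3.8 kcal/mol; where a barrier bears a minus sign the saddle point lies below the separated molecules. For a member left out, the estimate by the others' median lies 1.9 kcal/mol from its calculated barrier on the mean; it comes within two kcal/mol for 58% of the members. Without this reaction in the count the card's median, its estimate, is 0.9 kcal/mol. The calculation on this reaction itself puts the barrier at 4.6 kcal/mol. The range of eight in ten of the card's barriers has this one over its upper end. At 3.7 kcal/mol too low, the estimate's miss is larger than the card's mean error of 1.9 kcal/mol. For the two forming bonds the card keeps two counts: one of the shorter and one of the longer in each reaction; at the saddle point, the card has the shorter forming bond (C2-C9 here) between 2.29 Å and 2.53 Å in eight of ten reactions and estimates 2.44 Å; calculated: 2.28 Å; the card has the longer forming bond (C1-C4 here) between 2.52 Å and 2.72 Å in eight of ten reactions and estimates 2.61 Å; calculated: 2.59 Å.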